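`C[C:2]#[N+:4][CH2-:5].C[C:8]#[C:1]c1cccnc1`

A methyl group sits on C2 of `C[C:2]#[N+:4][CH2-:5]`, and N4 joins C2 to C5, a methylene end with the formal negative charge. In `C[C:8]#[C:1]c1cccnc1` a methyl group sits on C8 and a pyridine ring on C1. The two molecules join to `C[C:2]1=[N:4][CH2:5][C:8](C)=[C:1]1c1cccnc1`, where C2-C1 and C5-C8 are new bonds. The product holds a five-membered ring. As drawn, from left to right, this step is a 1,3-dipolar cycloaddition of a nitrile ylide to an alkyne.

From these structures the forecaster reasoned that the ylide would be among the least stabilized dipoles, with its negative charge on an unsubstituted methylene. It reasoned that the filled orbital of the dipole should lie high and interact strongly with the empty orbital of the alkyne. The forecaster thought that the pyridine ring should lower that empty orbital. The forecaster expected the methyl group on C8 to raise the barrier slightly against a terminal alkyne. The forecaster argued that two weak pi bonds should be traded for two new carbon-carbon sigma bonds. It expected the product to gain conjugation with the pyridine ring and the reaction energy to be negative.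

How high is the climb? Unless something else is named, an energy here is an electronic energy at ωB97M-V/def2-TZVP on geometries from B3LYP-D3(BJ)/def2-SVP in the gas phase, and a barrier is counted from the separated molecules. The calculation gives a barrier in electronic energy above the separated molecules at ωB97M-V/def2-TZVP//B3LYP-D3(BJ)/def2-SVP in the gas phase that comes to 9.2 kcal/mol. The blind forecast of 9.0 kcal/mol for the barrier in electronic energy above the separated molecules at ωB97M-V/def2-TZVP//B3LYP-D3(BJ)/def2-SVP in the gas phase lies 0.2 kcal/mol under the calculated value and counts as a hit.

Zero-point energy brings a barrier in electronic energy with zero-point energy above the separated molecules at ωB97M-V/def2-TZVP//B3LYP-D3(BJ)/def2-SVP in the gas phase that comes to 9.9 kcal/mol. Enthalpy comes with a barrier in enthalpy above the separated molecules at ωB97M-V/def2-TZVP//B3LYP-D3(BJ)/def2-SVP in the gas phase that comes to 9.6 kcal/mol. The free energy of activation is the difference in Gibbs free energy between the saddle point and the separated molecules at a given temperature and standard state, the quantity that enters a rate constant. The harmonic treatment yields a barrier in free energy (harmonic, 1 atm) above the separated molecules at ωB97M-V/def2-TZVP//B3LYP-D3(BJ)/def2-SVP in the gas phase that comes to 22.0 kcal/mol. The treatment of the low modes yields a barrier in free energy (low modes after Grimme, 1 atm) above the separated molecules at ωB97M-V/def2-TZVP//B3LYP-D3(BJ)/def2-SVP in the gas phase that comes to 22.7 kcal/mol. Moved to the other standard state, the calculation arrives at a barrier in free energy (harmonic, 1 M) above the separated molecules at ωB97M-V/def2-TZVP//B3LYP-D3(BJ)/def2-SVP in the gas phase that comes to 20.1 kcal/mol. The matching figure with the low modes treated is a barrier in free energy (low modes after Grimme, 1 M) above the separated molecules at ωB97M-V/def2-TZVP//B3LYP-D3(BJ)/def2-SVP in the gas phase that comes to 20.8 kcal/mol.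

The electronic method can be exchanged while the structures stay. Keeping the structures of the saddle point and of the minima on both sides as B3LYP-D3(BJ)/def2-SVP gave them, the barrier in electronic energy above the separated molecules in the gas phase is 6.1 kcal/mol at B3LYP-D3(BJ)/def2-SVP, 12.8 kcal/mol at B3LYP/6-31G(d), 4.8 kcal/mol at B3LYP-D3(BJ)/6-31G(d), 7.1 kcal/mol at M06-2X/6-31G(d) and 9.2 kcal/mol at ωB97M-V/def2-TZVP. Against the level of the geometries, going from B3LYP-D3(BJ)/def2-SVP to B3LYP/6-31G(d)//B3LYP-D3(BJ)/def2-SVP, in electronic energy in the gas phase, raises the barrier, counted from the separated molecules, by 6.7 kcal/mol. Likewise, going from B3LYP-D3(BJ)/def2-SVP to B3LYP-D3(BJ)/6-31G(d)//B3LYP-D3(BJ)/def2-SVP, in electronic energy in the gas phase, lowers the barrier, counted from the separated molecules, by 1.3 kcal/mol.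

Past the saddle point the path runs to the product. The path ends with a reaction energy of -90.0 kcal/mol in electronic energy between the minima at the two ends of the path at ωB97M-V/def2-TZVP//B3LYP-D3(BJ)/def2-SVP in the gas phase. The same two minima show a reaction energy of -83.5 kcal/mol in electronic energy between the minima at the two ends of the path at B3LYP-D3(BJ)/def2-SVP in the gas phase. The separate molecules give a reaction energy of -94.9 kcal/mol in electronic energy between the separate, relaxed molecules of the two sides at ωB97M-V/def2-TZVP//B3LYP-D3(BJ)/def2-SVP in the gas phase. The blind forecast of -72.0 kcal/mol for the reaction energy in electronic energy between the separate, relaxed molecules of the two sides at ωB97M-V/def2-TZVP//B3LYP-D3(BJ)/def2-SVP in the gas phase lies 22.9 kcal/mol over the calculated value.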